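In which ring of atoms do the bonds change? The labels of the reaction as drawn mark its members: `Br[C:5]#[N+:6][O-:8].COC(=O)[C:2]1=[CH:3]CCC1=O>>COC(=O)[C@@:2]12C(=O)CC[C@@H:3]1[C:5](Br)=[N:6][O:8]2`.

The step drawn here, read from left to right, is a 1,3-dipolar cycloaddition of a nitrile oxide to an alkene.

Which atoms make up that ring? At the saddle point the reacting atoms C5, N6, O8, C2 and C3 form a ring of five atoms. C5, N6 and O8 belong to one molecule, C2 and C3 to the other.

What is the nitrile oxide here? It is a short chain without hydrogen: a bromine atom on C5, a triple bond from C5 to N6, and O8 on N6. N6 bears a formal positive charge and O8 a formal negative charge.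

What is the alkene? Its double bond, C2 to C3, lies inside a carbocycle of five atoms. C2 bears a methyl ester group and is bonded to the ring's ketone carbon. C3 bears one hydrogen and is bonded to a methylene group, and a second methylene group links that one to the ketone carbon.

Which bonds change? Two bonds form, C5-C3 and O8-C2. The carbon end of the nitrile oxide thus joins the alkene carbon that bears hydrogen, and its oxygen end joins the alkene carbon that bears the ester group. C3-C2 drops to a single bond. C5-N6, drawn triple in the reactant, drops to a double bond, and the product as drawn has no formal charges.

What is new in the product? A new ring closes through O8, N6, C5, C3 and C2, and it shares C3-C2 with the carbocycle. C5 now bears the bromine atom and a double bond to N6. C2 bears O8, the ester group and the ketone carbon, and C3 bears its hydrogen and C5.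

B3LYP-D3(BJ)/def2-SVP, gas phase, for energies, geometries and harmonic frequencies alike; in this class two molecules meet at the saddle point, and both barriers count from the separated molecules.

Added here is the change in zero-point energy, the energy that a molecule's vibrations keep even at absolute zero.

A correction of +0.7 kcal/mol leads from 3.3 kcal/mol in electronic energy to 4.0 kcal/mol with zero-point energy.

In the 1,460 reactions counted for this class the median correction is +0.8 kcal/mol, four in five from +0.2 kcal/mol to +1.2 kcal/mol.

For a further reaction of the class: its electronic barrier plus 0.8 kcal/mol, margin 0.6 kcal/mol: enough in at least four of five counted reactions.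

Here: 4.1 kcal/mol by the sum, 4.0 kcal/mol by the calculation: 0.1 kcal/mol apart, inside the margin.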